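`C[O:5]/[CH:8]=[CH:1]\[C:7](=O)NO`

The ring of four reacting atoms at the saddle point runs from O5 to C8, on to C1, on to C7 and back to O5, and it belongs to this reaction: `C[O:5]/[CH:8]=[CH:1]\[C:7](=O)NO>>C[O:5][C:7](=O)NO.[CH:8]#[CH:1]`. In this step a carbon-oxygen bond forms, a carbon-carbon bond breaks, a carbon-oxygen bond breaks and a carbon-carbon double bond becomes a triple bond; the steps of its class, steps that start from one molecule, taken from a public data set and computed anew, all share this pattern of bonds between the same elements. In the steps of one class the same bonds change and the same ones share an atom; the members have at most 10 non-hydrogen atoms.

The one starting molecule, `C[O:5]/[CH:8]=[CH:1]\[C:7](=O)NO`, is an enol ether and a hydroxamic acid in a single open chain. The methoxy oxygen O5 carries the methyl group on one side and C8 on the other. C8 carries one hydrogen and is double-bonded to C1, which also carries one hydrogen. C1 is joined to C7, the carbonyl carbon. Besides C1, C7 bears the carbonyl oxygen and a nitrogen, and that nitrogen carries one hydrogen and a hydroxyl group. The double bond is drawn cis, with O5 and C7 on the same side of it. In the reactant, O5 and C7 share no bond, and the two carbons C8 and C1 lie between them along the chain.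

The new bond is C7-O5. C7-C1 breaks. C8-O5 breaks. C8-C1 rises to a triple bond. The one molecule becomes two. In the carbamate `C[O:5][C:7](=O)NO`, C7 now bears the methoxy oxygen O5 in the place of C1. In acetylene, `[CH:8]#[CH:1]`, C8 and C1 each bear one hydrogen and the new triple bond.

The two barriers are taken from the minimum at the reactant end of the path; one level serves throughout, B3LYP-D3(BJ)/def2-SVP, for geometries and harmonic frequencies too; free energies are for an ideal gas at 1 atm, 298.15 K; in this class one molecule passes through the saddle point. A Gibbs free energy of activation adds to the electronic barrier the changes in zero-point energy, thermal enthalpy and, times minus the temperature, entropy. This step's barrier: 91.3 kcal/mol in electronic energy, 87.5 kcal/mol in free energy; the correction is -3.8 kcal/mol. 78 steps of the class are counted: their median correction is -3.0 kcal/mol, and four of five run from -4.5 kcal/mol to -2.0 kcal/mol; this step's correction lies inside that range. The rule to carry over: electronic barrier less 3.0 kcal/mol gives the barrier in free energy, within 1.5 kcal/mol for at least four in five counted steps. For this step the median correction gives 88.3 kcal/mol, the computed barrier 87.5 kcal/mol: a gap of 0.8 kcal/mol, inside the margin.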